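Start with the drawing, and look at the groups on and next to the reacting atoms: `C[C:9](/[CH:6]=[C:4](/c1ccc(Cl)cc1)[CH:2]=[CH2:3])=[C:1]=O>>C[C:9]1=[CH:6][C:4](c2ccc(Cl)cc2)=[CH:2][CH2:3][C:1]1=O`. The step drawn here, read from left to right, is a six-electron ring closure of a dienylketene to a cyclohexa-2,4-dienone.

What do you see at the two ends of the chain on the left? At one end stands C1, the ketene carbon, which carries the oxygen. At the other end stands C3, a terminal methylene carbon with two hydrogens. Next to C1 you find C9, and C9 bears a methyl group. Next to C3 you find C2, which bears one hydrogen. Further along the chain, C4 bears the para-chlorophenyl group and C6 bears one hydrogen.

What are the two molecules, then? The left side is a single molecule whose carbon chain is open, with the benzene ring of the aryl group as its one ring. The right side is also a single molecule, a ketone that holds a new six-membered ring beside that benzene ring.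

Which bond is new on the right? C1-C3 forms, and it closes the new ring. Which bonds are gone? On the left, C1-C9, C6-C4 and C2-C3 are the three carbon-carbon double bonds of the chain, and each of them drops to a single bond. C9-C6 and C4-C2, single on the left, each rise to a double bond.

Throughout this class one molecule becomes another; energies, geometries and harmonic frequencies alike come from B3LYP-D3(BJ)/def2-SVP, gas phase; a reaction energy here is the product side's energy less the reactant side's, taken between the minima at the two ends of the path; free energies are for ideal gases at 298.15 K, each species at 1 atm. This step has an electronic reaction energy of -33.1 kcal/mol; in free energy it stands at -30.3 kcal/mol: a correction of +2.8 kcal/mol. The number of molecules stays the same, so translation and nearly all rotation carry over: the entropy term alone comes to +2.0 kcal/mol; the rest of the correction, +0.8 kcal/mol, is zero-point energy and thermal enthalpy. Across all classes, over 550 computed steps in which one molecule becomes another (none larger than 23 non-hydrogen atoms), the correction has a median of +0.7 kcal/mol, and four in five lie between -1.8 kcal/mol and +3.6 kcal/mol; without a class to go by, the estimate is the electronic reaction energy plus 0.7 kcal/mol, give or take 2.9 kcal/mol. Set apart as this class, 67 counted steps show a median correction of +2.8 kcal/mol, with +2.4 kcal/mol to +3.3 kcal/mol for four in five; this step lies inside that range. With the class known, add 2.8 kcal/mol to a further step's electronic reaction energy to get the one in free energy, with a margin of 0.5 kcal/mol, that range's farthest reach from its median; neither margin says how accurate a reaction energy is at this level: each measures the spread of the correction. For this step the coarser estimate is -32.4 kcal/mol, the computed value -30.3 kcal/mol: 2.1 kcal/mol away, inside the coarser rule's margin of 2.9 kcal/mol. With the class's median, -33.1 kcal/mol plus 2.8 kcal/mol, the estimate for this step, -30.3 kcal/mol, meets the computed value to the tenth; here the class's rule comes nearer.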